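`Cl[C:5]#[N+:9][O-:1].CC(C)N(C)[C:3]#[N:8]`

A chlorine atom sits on C5 of `Cl[C:5]#[N+:9][O-:1]`; C5 is triply bonded to N9, which carries a formal positive charge, and N9 bears O1, which carries a formal negative charge. In `CC(C)N(C)[C:3]#[N:8]`, C3 is triply bonded to N8 and singly bonded to an amine nitrogen that bears a methyl group and an isopropyl group. These two molecules give `CC(C)N(C)[c:3]1[o:1][n:9][c:5](Cl)[n:8]1`. The step drawn here, read from left to right, is a 1,3-dipolar cycloaddition of a nitrile oxide to a cyano group. Two bonds form. C5-N8 joins the chlorine-bearing carbon to the cyano nitrogen, and O1-C3 joins the oxygen to the cyano carbon. C5-N9 and N8-C3, both triple bonds in the reactants, are ring bonds in the product. The product ring is five-membered and runs O1, N9, C5, N8, C3, with C3 bonded back to O1. In that ring, C3 lies between O1 and N8 and bears the amine nitrogen, while C5 lies between N8 and N9 and bears the chlorine atom. The formal charges on N9 and O1 are absent from the product as drawn. No structure was relaxed in a solvent model: each such model acts on the gas-phase geometries as they are; every barrier here is an electronic energy at B3LYP-D3(BJ)/def2-SVP; each barrier stands above the separated molecules. For this step a barrier of 5.2 kcal/mol in the gas phase stands beside one of 7.8 kcal/mol in a conductor-like polarizable continuum model of toluene, a shift of +2.6 kcal/mol with the change of medium. Taking the 66 counted steps of the class together, a median shift of +2.0 kcal/mol is found, and a span of +1.4 kcal/mol to +2.7 kcal/mol for eight of ten; this step belongs to those counted and lies within that span. If a further step of this class is in question, add 2.0 kcal/mol to its barrier in the gas phase to estimate the one in the conductor-like model of toluene; that estimate has a margin of 0.7 kcal/mol (so far does the span reach from its median); the margin takes up the spread of the shift: how near a continuum model comes to a real solvent is another matter. For the step at hand, 5.2 kcal/mol plus 2.0 kcal/mol gives 7.2 kcal/mol, and the calculation in the conductor-like model of toluene has 7.8 kcal/mol; the gap, 0.6 kcal/mol, lies inside the margin; with nothing added the gap would be 2.6 kcal/mol.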